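`COC[C@@H:2](C(C)C)[C:1](=O)[N:4]=[N+:6]=[N-:7]`

Read from the structures, the carbonyl carbon C1 of this acyl azide stands between two groups, the azide chain of N4, N6 and N7 on one side and the branched carbon C2 on the other: `COC[C@@H:2](C(C)C)[C:1](=O)[N:4]=[N+:6]=[N-:7]>>COC[C@@H:2](C(C)C)[N:4]=[C:1]=O.[N:6]#[N:7]`. C2 carries one hydrogen, an isopropyl group and a methoxymethyl group, and it is a drawn stereocentre. N4 is the nitrogen bonded to C1; N6 bears the formal positive charge and N7 the formal negative charge. The carbonyl oxygen is unlabelled and stands on C1 on both sides of the arrow.

What the arrow demands can be worked out by going through the connections atom by atom. On the right, C2 is bonded to N4 and has C1 gone from its neighbours: this carbon has migrated from C1 to the adjacent nitrogen. N4 has lost N6, and N6 leaves with N7 as dinitrogen. Thus C2-N4 forms, while C2-C1 and N4-N6 break. C1 now has only the oxygen and N4 as neighbours and becomes the central carbon of an isocyanate, and C1-N4 rises to a double bond. N6-N7 rises to a triple bond. The migrating carbon takes its hydrogen, its isopropyl group and its methoxymethyl group along, and none of those bonds changes in the drawing. The stereocentre at C2 is drawn with N4 in the place of C1. Neither product as drawn bears a formal charge. The height of the barrier cannot be read from the drawing.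

No structure was relaxed in a solvent: each number there rests on single points at the gas-phase geometries and is set against the gas phase; energies are electronic, at B3LYP-D3(BJ)/def2-SVP, the barrier counted from the minimum at the reactant end of the path; 0.5 kcal/mol or less counts as about the same. For this rearrangement the calculation finds a barrier of 33.2 kcal/mol in the gas phase. For acetonitrile, the conductor-like model lowers the barrier by 1.1 kcal/mol; SMD lowers it by 0.6 kcal/mol. For toluene, the conductor-like model lowers the barrier by 0.6 kcal/mol; SMD lowers it by 0.2 kcal/mol: the second counts as about the same as in the gas phase. Between the two solvents in the conductor-like model the barrier differs by 0.5 kcal/mol, which counts as about the same. Charges are IAO charges. The labelled atoms are the carbonyl carbon C1, the branched carbon C2 and the three azide nitrogens N4, N6 and N7, and at them C2-N4 forms, C2-C1 and N4-N6 break, C1-N4 rises to a double bond and N6-N7 rises to a triple bond. Signs aside, the labelled atoms bear 0.42 e less charge at the transition state than at the reactant end of the path. In every 100 steps computed alike whose labelled atoms bear over 0.10 e less charge, signs aside, at the transition state, acetonitrile in the conductor-like model lowers the barrier in 31, raises it in 33 and leaves it about the same in 36: this step belongs to the 31 with the lower barrier; in SMD acetonitrile lowers this step's barrier. On the same geometries the more reliable ωB97M-V/def2-TZVP gives this step a gas-phase barrier of 25.7 kcal/mol.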